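`O=[C:8]=[CH:4]Cl.CC(C)(C)[CH:7]=[O:1]>>CC(C)(C)[C@@H:7]1[C@H:4](Cl)[C:8](=O)[O:1]1`

`O=[C:8]=[CH:4]Cl.CC(C)[CH:7]=[O:1]>>CC(C)[C@H:7]1[C@@H:4](Cl)[C:8](=O)[O:1]1`

One class holds both reactions shown: taken from left to right as drawn, either one is a [2+2] cycloaddition of a ketene with a carbonyl compound to a beta-lactone.

The single change between the two structures is the group on C7: the tert-butyl member carries a tert-butyl group there, the isopropyl member an isopropyl group. The attached carbon of the tert-butyl group bears three methyl groups; that of the isopropyl group bears two methyl groups and a hydrogen. Two separate molecules stand on the left-hand side of each reaction. One, common to both members, is a ketene: C4 bears chlorine and one hydrogen and is double-bonded to C8, which is double-bonded to its own oxygen. The other is an aldehyde, whose carbonyl carbon C7 is double-bonded to O1 and bears one hydrogen and the changed group. One molecule stands on the right-hand side of each reaction, and it contains a four-membered ring. That ring consists of C7, C4, C8 and O1. Two bonds form, C4-C7 and C8-O1. C4-C8 drops to a single bond, and C7-O1 drops to a single bond. No bond breaks outright. On both sides of each reaction, the changed group sits directly on C7, an atom whose bonds change: on the carbonyl carbon at the left, on a ring carbon at the right.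

Lower means more negative or less positive, and a lower member is named only where the two differ by more than 1.0 kcal/mol; the four reaction energies are electronic energies, computed at B3LYP-D3(BJ)/def2-SVP; one definition serves both members: right-hand side less left-hand side, taken between the separate, relaxed molecules of the two sides; structures are not part of the comparison: reactants and products are the gas-phase ones in both media.

For the reaction energy in the gas phase the calculation returns -36.6 kcal/mol for the tert-butyl member and -38.4 kcal/mol for the isopropyl member; the isopropyl member's reaction energy is the lower of the two, by 1.8 kcal/mol.

Taken in a conductor-like polarizable continuum model of toluene, the reaction energy is -36.6 kcal/mol in the tert-butyl member's case and -38.5 kcal/mol in the isopropyl member's, so that the isopropyl member lies 1.9 kcal/mol lower.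

On paper, the isopropyl member's reaction forwards and the tert-butyl member's backwards add up to an exchange, whose energy is the isopropyl member's reaction energy less the tert-butyl member's.

On going from the gas phase to the conductor-like model of toluene the reaction energy of the tert-butyl member shifts by 0.0 kcal/mol, the one of the isopropyl member by -0.1 kcal/mol; the difference reads -1.8 kcal/mol in the gas phase and -1.9 kcal/mol in the conductor-like model of toluene and so changes by 0.1 kcal/mol.

In this class, where 461 pairs of 357 reactions are counted, a pair's difference changes by a median of 0.2 kcal/mol, against 0.2 kcal/mol for a reaction energy alone, both as sizes; in eight pairs out of ten the change is 0.4 kcal/mol or less; a lower member is named in the gas phase in 393 pairs; in the conductor-like model of toluene that member stays lower in 387, gives way in none, and the call is too close in 6; this pair was itself counted.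

For one more pair from the class, take the difference in the conductor-like model of toluene to be its value in the gas phase: within 0.4 kcal/mol of that value eight times out of ten; the lower member stays the lower in 387 of 393 pairs that can be ranked; here the difference is no steadier than a single reaction energy, whose median shift is 0.2 kcal/mol against 0.2 kcal/mol; the counts compare one setting with the other and give no verdict on the continuum model.

The rule, applied to this pair, misses by 0.1 kcal/mol, within the 0.4 kcal/mol allowed; and the isopropyl member keeps the lower reaction energy from the gas phase to the conductor-like model of toluene.

How often such an estimate holds was counted on some computed cases of the class; for further cases it may hold less often.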